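`Cc1noc(N(C[CH:6]=[CH2:8])C(=O)c2c(cccc2C)C)[c:5]1`

How much does it cost the radical carbon C5 to bond to C6, the inner alkene carbon of the allyl group on the neighbouring nitrogen? The reaction as drawn is `Cc1noc(N(C[CH:6]=[CH2:8])C(=O)c2c(cccc2C)C)[c:5]1>>c1cc(C)c(C(=O)N2C[C@@H:6]([c:5]3c(C)noc23)[CH2:8])c(C)c1`. As drawn, the step is an attack of an aryl radical on an allyl group that makes a five-membered ring.

Start with the reactant. C5 sits in a five-membered ring that also holds one oxygen and one nitrogen, and it carries the unpaired electron. One ring neighbour of C5 bears a methyl group; the other bears the amide nitrogen. That nitrogen has two further groups: a benzoyl group with a methyl on each carbon beside the carbonyl, and the allyl group. The allyl group runs from a methylene through C6 to the terminal C8.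

One bond forms here, C6-C5, and none breaks. C8-C6 falls to a single bond, and the unpaired electron appears on C8, now a methylene group outside the new ring. The product has a second five-membered ring, which contains the amide nitrogen.

How far apart are C5 and C6 at the transition state, and how much has the alkene bond stretched there? The transition state shows a C6-C5 separation of 2.25 Å at the transition state and C8-C6 at 1.35 Å at the saddle. For the alkene bond, the two minima give C8-C6 measuring 1.32 Å in the path's first minimum and C8-C6 at 1.49 Å in the path's last minimum. The new ring bond appears as C6-C5 at 1.51 Å at the product end of the path.

What does the ring closure cost, and where does the step finish? For the energies, gas-phase free energy (1 atm, 298 K, low modes after Grimme) is meant, counted from the reactant-side minimum. A neural network potential named OrbMol v2 produced both geometries and energies. Closing the ring requires a 6.7 kcal/mol barrier. The step comes out with a reaction energy of -28.3 kcal/mol, between the minima at either end. The path began from one initial conformer. The potential was trained to match ωB97M-V with def2-TZVPD.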